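Here is the step as drawn: `[CH:5]#[N+:1][NH-:7].COC(OC)[C:2](C)=[CH2:6]>>COC(OC)[C@:2]1(C)[NH:7][N:1]=[CH:5][CH2:6]1`. The small partner is a three-atom chain: C5 carries one hydrogen and a triple bond to N1, N1 has the positive charge, and N7 carries one hydrogen and the negative charge. The other partner has a terminal methylene, C6, double-bonded to C2, and C2 bears a methyl group and a carbon with two methoxy groups. C5-C6 and N7-C2 form, and a ring of five atoms closes. C2 ends up bonded to three carbons and one nitrogen.

The step drawn here, read from left to right, is a 1,3-dipolar cycloaddition of a nitrile imine to an alkene.

The forecaster judged the alkene only weakly activated, since the acetal carbon should withdraw weakly and the methyl group should donate weakly. It reasoned that a highly reactive dipole would make the climb easier. The forecaster expected the two groups on C2 to push the barrier somewhat above that of an unsubstituted alkene. The forecaster reasoned that two pi bonds would be traded for two new sigma bonds and a carbon-nitrogen double bond. The forecaster expected a strongly exothermic step, since the high-energy dipole would be used up. The quaternary centre at C2 should trim that gain slightly.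

Now for the height of the climb. Here the level is ωB97M-V/def2-TZVP//B3LYP-D3(BJ)/def2-SVP in the gas phase, energies are told in electronic energy and a barrier is measured from the separated molecules, save where something else is named. The calculation gives a barrier of 7.0 kcal/mol in electronic energy above the separated molecules at ωB97M-V/def2-TZVP//B3LYP-D3(BJ)/def2-SVP in the gas phase. The blind forecast of 11.0 kcal/mol for the barrier in electronic energy above the separated molecules at ωB97M-V/def2-TZVP//B3LYP-D3(BJ)/def2-SVP in the gas phase came out 4.0 kcal/mol too high.

The other starting point is the complex that the two partners form. From there the climb comes out as a barrier of 12.0 kcal/mol in electronic energy above the complex of the two partners at ωB97M-V/def2-TZVP//B3LYP-D3(BJ)/def2-SVP in the gas phase. The same comparison can be made with the method that produced the geometries. Counted from the complex of the two partners the barrier in electronic energy at B3LYP-D3(BJ)/def2-SVP in the gas phase is 7.2 kcal/mol higher than counted from the separated molecules. The depth of the complex is no sharp number here: in a double-zeta basis close partners borrow each other's basis functions, and that lowers both the complex and the transition state by a few kcal/mol against the separated molecules.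

A separate question is what the choice of method does to the number, with the structures left alone. Keeping the structures of the saddle point and of the minima on both sides as B3LYP-D3(BJ)/def2-SVP gave them, the barrier in electronic energy above the separated molecules in the gas phase is 3.4 kcal/mol at B3LYP-D3(BJ)/def2-SVP, 2.5 kcal/mol at B3LYP-D3(BJ)/6-31G(d), 6.0 kcal/mol at B3LYP-D3(BJ)/def2-TZVP, 8.9 kcal/mol at ωB97X-D/def2-TZVP and 7.0 kcal/mol at ωB97M-V/def2-TZVP. Three of these changes can be read one at a time. For the first of them, in electronic energy in the gas phase, the change from B3LYP-D3(BJ)/def2-SVP to B3LYP-D3(BJ)/6-31G(d)//B3LYP-D3(BJ)/def2-SVP moves the barrier, counted from the separated molecules, by 0.9 kcal/mol: the two values count as about the same. For the second, in electronic energy in the gas phase, the change from B3LYP-D3(BJ)/def2-SVP to B3LYP-D3(BJ)/def2-TZVP//B3LYP-D3(BJ)/def2-SVP raises the barrier, counted from the separated molecules, by 2.6 kcal/mol. Then, in electronic energy in the gas phase, the change from B3LYP-D3(BJ)/def2-SVP to ωB97X-D/def2-TZVP//B3LYP-D3(BJ)/def2-SVP raises the barrier, counted from the separated molecules, by 5.5 kcal/mol.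

That leaves where the step leads. The step ends at a reaction energy of -70.0 kcal/mol in electronic energy between the separate, relaxed molecules of the two sides at ωB97M-V/def2-TZVP//B3LYP-D3(BJ)/def2-SVP in the gas phase. The blind forecast of -48.0 kcal/mol for the reaction energy in electronic energy between the separate, relaxed molecules of the two sides at ωB97M-V/def2-TZVP//B3LYP-D3(BJ)/def2-SVP in the gas phase came out 22.0 kcal/mol too high. The path ends at a reaction energy of -62.9 kcal/mol in electronic energy between the minima at the two ends of the path at ωB97M-V/def2-TZVP//B3LYP-D3(BJ)/def2-SVP in the gas phase. The calculation also finds a reaction energy of -55.6 kcal/mol in electronic energy between the minima at the two ends of the path at B3LYP-D3(BJ)/def2-SVP in the gas phase.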